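`N#Cc1ccc([N:6]=[N+:9]=[N-:7])cc1.C/[CH:3]=[CH:1]\C=O`

Let us start with the ring in which the bonds change: five atoms, N6, N9 and N7 of the azide with C3 and C1 of the alkene, and here is the step as drawn: `N#Cc1ccc([N:6]=[N+:9]=[N-:7])cc1.C/[CH:3]=[CH:1]\C=O>>C[C@@H:3]1[N:6](c2ccc(C#N)cc2)[N:9]=[N:7][C@@H:1]1C=O`. The step drawn here, read from left to right, is a 1,3-dipolar cycloaddition of an azide to an alkene. Reading the structures on the board, N6 carries the benzene ring with its cyano group, C3 carries a methyl group, and C1 carries the aldehyde group. Two bonds form, N6-C3 and N7-C1. C3-C1 drops to a single bond, and N6-N9 drops to a single bond as well. The transition state is s-cis: the carbonyl group on C1 has its oxygen on the same side of its bond to C1 as the double bond C3-C1.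

We have one saddle point here, so let us ask how high it is, and what becomes of that height as we change the kind of energy we quote. What follows is electronic energy at ωB97M-V/def2-TZVP on geometries from B3LYP-D3(BJ)/def2-SVP in the gas phase, with each barrier counted from the separated molecules, wherever nothing else is named. We begin there, with a barrier of 16.8 kcal/mol in electronic energy above the separated molecules at ωB97M-V/def2-TZVP//B3LYP-D3(BJ)/def2-SVP in the gas phase.

Now we let the molecules vibrate. Zero-point energy is the energy of vibration that every molecule retains in its lowest vibrational state. With that term we reach a barrier of 17.9 kcal/mol in electronic energy with zero-point energy above the separated molecules at ωB97M-V/def2-TZVP//B3LYP-D3(BJ)/def2-SVP in the gas phase. At B3LYP-D3(BJ)/def2-SVP in the gas phase, electronic energy with zero-point energy in place of electronic energy raises the barrier, counted from the separated molecules, by 1.1 kcal/mol.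

Where does enthalpy place the saddle point? Our next entry on the board is a barrier of 17.4 kcal/mol in enthalpy above the separated molecules at ωB97M-V/def2-TZVP//B3LYP-D3(BJ)/def2-SVP in the gas phase. At B3LYP-D3(BJ)/def2-SVP in the gas phase, enthalpy in place of electronic energy moves the barrier, counted from the separated molecules, by 0.6 kcal/mol: the two values count as about the same.

Now we turn to free energy, which comes with choices of its own. We write down a barrier of 30.6 kcal/mol in free energy (harmonic, 1 atm) above the separated molecules at ωB97M-V/def2-TZVP//B3LYP-D3(BJ)/def2-SVP in the gas phase. At B3LYP-D3(BJ)/def2-SVP in the gas phase, free energy (harmonic, 1 atm) in place of electronic energy raises the barrier, counted from the separated molecules, by 13.8 kcal/mol.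

How does the treatment of low modes enter? The treatment after Grimme brings us to a barrier of 31.6 kcal/mol in free energy (low modes after Grimme, 1 atm) above the separated molecules at ωB97M-V/def2-TZVP//B3LYP-D3(BJ)/def2-SVP in the gas phase.

And the standard state? Moving it, we arrive at a barrier of 29.7 kcal/mol in free energy (low modes after Grimme, 1 M) above the separated molecules at ωB97M-V/def2-TZVP//B3LYP-D3(BJ)/def2-SVP in the gas phase. For the harmonic modes we write a barrier of 28.7 kcal/mol in free energy (harmonic, 1 M) above the separated molecules at ωB97M-V/def2-TZVP//B3LYP-D3(BJ)/def2-SVP in the gas phase.

Where does the step lead? We note a reaction energy that comes to -15.7 kcal/mol in electronic energy between the minima at the two ends of the path at B3LYP-D3(BJ)/def2-SVP in the gas phase. We also note a reaction energy that comes to -22.1 kcal/mol in electronic energy between the minima at the two ends of the path at ωB97M-V/def2-TZVP//B3LYP-D3(BJ)/def2-SVP in the gas phase.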